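Begin with what the drawing shows: `Fc1cc(F)cc([CH2:4][OH:6])c1.C[N:7]=[CH2:3]>>Fc1cc(F)cc([CH:4]=[O:6])c1.C[NH:7][CH3:3]`. Here C4 carries the oxygen O6, the hydrogen H4, a second hydrogen and the 3,5-difluorophenyl ring. In the other member the alcohol is `COC[CH2:4][OH:6]`, and a methoxymethyl group stands at that same place on C4. The partner `[CH2:3]=[N:7]C` is common to both. H4-C4 and O6-H6 break, while H4-C3 and H6-N7 form. The one difference sits on C4, an atom that loses a bond.

What might a change at that position do? The forecaster reasoned that the barrier would depend on how easily C4 gave up H4 as a hydride. It pictured a partial positive charge on C4 as the carbonyl formed. It reasoned that the ring would spread this charge. It judged that the two meta fluorines would blunt this help without removing it. The forecaster expected no such conjugation from the methoxymethyl group, and it thought the ether oxygen would make hydride departure harder. It reasoned further that the free alcohol could curl H6 toward the ether oxygen, which would lower the separated reactant and raise the barrier counted from it. The forecaster concluded that both effects pointed one way. It expected the 3,5-difluorophenyl member to have the lower barrier, and it guessed how wide the gap would be.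

Unless something else is named, barriers are counted from the separated molecules and given in electronic energy, in the gas phase, at ωB97M-V/def2-TZVP//B3LYP-D3(BJ)/def2-SVP. The blind forecast that the 3,5-difluorophenyl member would have the lower barrier holds: the barrier in electronic energy above the separated molecules at ωB97M-V/def2-TZVP//B3LYP-D3(BJ)/def2-SVP in the gas phase for the methoxymethyl member, 30.0 kcal/mol, is higher than that for the 3,5-difluorophenyl member, 26.2 kcal/mol. The blind forecast of 2.5 kcal/mol for the gap by which the 3,5-difluorophenyl member would lie below the other, both barriers taken in electronic energy above the separated molecules at ωB97M-V/def2-TZVP//B3LYP-D3(BJ)/def2-SVP in the gas phase, came out 1.3 kcal/mol too small, which counts as a hit. The barrier in electronic energy above the separated molecules at ωB97M-V/def2-TZVP//B3LYP-D3(BJ)/def2-SVP in the gas phase of the methoxymethyl member lies 3.8 kcal/mol above that of the 3,5-difluorophenyl member.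

A pair of barriers leaves the structures unexamined, and the sceptic's next question concerns the transition states. Bond orders are Wiberg bond orders in the IAO basis, at B3LYP-D3(BJ)/def2-SVP. The group stands on C4, and the bond to examine there is H4-C4. How does it compare with H6-N7? H6-N7 is further along than H4-C4 at the transition state of the 3,5-difluorophenyl member, and H6-N7 is further along than H4-C4 at the transition state of the methoxymethyl member. What of the two bonds to H4 itself? At the transition state of the 3,5-difluorophenyl member, H4-C4 and H4-C3 are about equally far along, and H4-C4 and H4-C3 are about equally far along at the transition state of the methoxymethyl member. The two bonds to H6 need the same check. O6-H6 and H6-N7 are about equally far along at the transition state of the 3,5-difluorophenyl member, and O6-H6 and H6-N7 are about equally far along at the transition state of the methoxymethyl member. Then the bonds that break, O6-H6 against H4-C4. At the transition state of the 3,5-difluorophenyl member, H4-C4 is less advanced than O6-H6, and at the transition state of the methoxymethyl member, H4-C4 is less advanced than O6-H6.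

Do the two members differ in these bonds when set side by side? The two members are about the same in the H4-C3 distance, the H6-N7 distance, the H4-C4 distance, the O6-H6 distance, the share of its change in bond order that H4-C3 has made, the share of its change in bond order that H6-N7 has made, the share of its change in bond order that H4-C4 has made and the share of its change in bond order that O6-H6 has made, all at the transition state. Where on the path does the saddle point stand? The transition state is central in both members. Where does the step end? The reaction energy in electronic energy between the separate, relaxed molecules of the two sides at ωB97M-V/def2-TZVP//B3LYP-D3(BJ)/def2-SVP in the gas phase for the methoxymethyl member, -3.1 kcal/mol, is higher than that for the 3,5-difluorophenyl member, -8.7 kcal/mol. How far does the gap between the barriers hang on the method? The barrier in electronic energy above the separated molecules at B3LYP-D3(BJ)/def2-SVP in the gas phase for the 3,5-difluorophenyl member, 15.4 kcal/mol, is lower than that for the methoxymethyl member, 19.7 kcal/mol.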